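Let us put the step on the board and look at it with nothing but the structures in front of us: `C[C:5](C)=[CH:2][CH:7]=[O:6].[CH2:8]=[CH2:9]>>C[C:5]1(C)[CH:2]=[CH:7][O:6][CH2:9][CH2:8]1`. The forecaster reasoned that the chain from O6 through C7 and C2 to C5 would act as a four-atom component. It reasoned that C8 and C9 would be the two-atom component.

As drawn, from left to right, this step is a hetero-Diels-Alder reaction of a heterodiene with an alkene. Partner A is `C[C:5](C)=[CH:2][CH:7]=[O:6]`, which bears C2, C5, O6 and C7, and partner B is `[CH2:8]=[CH2:9]`, which bears C8 and C9. Reading the drawing, we see two bonds form, C5-C8 and O6-C9. C2-C7 rises to a double bond, and C5-C2, C7-O6 and C8-C9 each drop to a single bond. The product `C[C:5]1(C)[CH:2]=[CH:7][O:6][CH2:9][CH2:8]1` is drawn with a six-membered ring. Both methyl groups stay on C5.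

Now let us follow the forecaster toward a barrier. The forecaster judged the electronic match to be poor. It reasoned that partner B had no polarising substituent to favour either direction of electron demand. The forecaster argued that the methyl groups on C5 would push electron density into the conjugated chain and would do nothing to lower the gap toward an unactivated alkene. It also expected those methyl groups to obstruct the approach of C8 to C5. The forecaster assumed that going on from the complex of the two molecules would cost considerable entropy. It concluded that each of these factors should add to the barrier.

The forecaster then turned to the shape of the saddle point. It reasoned that C5 would be the more polarisable terminus. The forecaster expected C5-C8 to be the more advanced forming bond, although the methyl groups should keep it somewhat stretched. It expected O6-C9 to trail because oxygen should be a weaker partner for a nonpolar alkene carbon. The oxygen lone pairs should also repel the approaching ethylene carbon. The forecaster concluded that the transition state would be central.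

Now we open the calculation. Throughout, unless something else is named, barriers are counted from the complex of the two partners and given in free energy (low modes after Grimme, 1 atm), in the gas phase, at PBE0-D3(BJ)/def2-TZVP//B3LYP-D3(BJ)/def2-SVP. We start from the separated molecules and the shapes they have to reach: the 22.8 kcal/mol of electronic energy to distort partner A, the 9.6 kcal/mol of electronic energy to distort partner B and the electronic interaction energy of -9.9 kcal/mol between them add up to the barrier of 22.5 kcal/mol in electronic energy above the separated molecules at B3LYP-D3(BJ)/def2-SVP in the gas phase. Then we ask how high the climb is from the complex. The calculation arrives at a barrier of 30.7 kcal/mol in free energy (low modes after Grimme, 1 atm) above the complex of the two partners at PBE0-D3(BJ)/def2-TZVP//B3LYP-D3(BJ)/def2-SVP in the gas phase. The blind forecast of 34.0 kcal/mol for the barrier in free energy (low modes after Grimme, 1 atm) above the complex of the two partners at PBE0-D3(BJ)/def2-TZVP//B3LYP-D3(BJ)/def2-SVP in the gas phase came out 3.3 kcal/mol too high. The path has a single stage. Over the whole step, the computed energetics give a -20.9 kcal/mol reaction energy in free energy (low modes after Grimme, 1 atm) between the minima at the two ends of the path at PBE0-D3(BJ)/def2-TZVP//B3LYP-D3(BJ)/def2-SVP in the gas phase. Looking at the frontier orbitals of the two partners, the gap from the HOMO of partner A to the LUMO of partner B at B3LYP-D3(BJ)/def2-SVP, 6.9 eV, is larger than the gap from the HOMO of partner B to the LUMO of partner A at B3LYP-D3(BJ)/def2-SVP, 5.8 eV.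

Let us go to the saddle point and take the two new contacts one at a time. The optimised structure has C5-C8 measuring 2.09 Å at the transition state, set against C5-C8 measuring 1.55 Å at the product end of the path. The blind forecast of 2.15 Å for C5-C8 at the transition state came out 0.06 Å too long, which counts as a hit. For the contact at oxygen, we find O6-C9 measuring 2.09 Å, set against O6-C9 measuring 1.42 Å at the product end of the path. The blind forecast of 2.38 Å for O6-C9 at the transition state came out 0.29 Å too long.

What do the electrons do at this point? Bond orders are Wiberg bond orders in the IAO basis and charges are IAO charges, at B3LYP-D3(BJ)/def2-SVP. At the saddle point we read a C5-C8 bond order of 0.44 at the transition state and an O6-C9 bond order of 0.34. Along the old chain stand a C2-C7 bond order of 1.42, a C5-C2 bond order of 1.33 and a C7-O6 bond order of 1.48. In partner B we have a C8-C9 bond order of 1.49. Charge has moved between the molecules as well: partner A has taken up 0.13 e of charge at the transition state, and partner B has given up 0.13 e of charge at the transition state. On C9 we compare a charge of -0.27 e on C9 at the reactant end of the path with a charge of -0.15 e on C9 at the transition state.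

That leaves the position of the saddle point along the path. C5-C8 stands at 45% of its change in bond order, and O6-C9 stands at 35% of its change in bond order. On average the two forming bonds stand at 40% of their change in bond order. The blind forecast that the transition state would be central holds: the transition state is central.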